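`C/[N+:9]([O-:2])=[CH:6]/c1cccc(Cl)c1.FC(F)(F)[C:1]#[CH:8]`

What is the barrier of this step in each of two kinds of calculation, and what do I allow for on a next step of its kind?

Read the groups off the drawing: a methyl group on N9, a chlorophenyl ring on C6, a trifluoromethyl group on C1 and a lone hydrogen on C8, all in `C/[N+:9]([O-:2])=[CH:6]/c1cccc(Cl)c1.FC(F)(F)[C:1]#[CH:8]>>C[N:9]1[O:2][C:1](C(F)(F)F)=[CH:8][C@@H:6]1c1cccc(Cl)c1`. As drawn, from left to right, this step is a 1,3-dipolar cycloaddition of a nitrone to an alkyne.

In the nitrone, C6 is double-bonded to N9 and also bears one hydrogen, and the chlorine of its ring stands meta to C6. N9 carries a formal positive charge, and O2, bonded to N9, carries a formal negative charge. The alkyne is terminal: C8 and C1 are joined by the triple bond, and C8 is the end of the chain.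

The two molecules join at two pairs of atoms. C6-C8 forms, which links the carbon bearing the chlorophenyl ring to the alkyne carbon bearing hydrogen. O2-C1 forms, which links the oxygen to the alkyne carbon bearing the trifluoromethyl group. C6-N9 drops to a single bond in the same step, and C8-C1, a triple bond in the alkyne, is a double bond in the product. At the saddle point the reacting atoms form a ring of five atoms.

What is new in the product is a five-membered ring of N9, O2, C1, C8 and C6. The formal charges are gone, C1 now bears O2 beside its trifluoromethyl group, and C6 is a stereocentre carrying hydrogen, the chlorophenyl ring, N9 and C8.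

Geometries from B3LYP-D3(BJ)/def2-SVP; on them electronic energies in the gas phase, barriers from the separated molecules. This step's barrier is 14.7 kcal/mol at B3LYP/def2-SVP and 6.9 kcal/mol at B3LYP-D3(BJ)/def2-SVP: it moves by -7.8 kcal/mol. Over 194 steps of the class, computed alike, that change has a median of -7.7 kcal/mol; its middle eight tenths run from -9.1 kcal/mol to -6.1 kcal/mol: this step lies inside that span. What to allow for on a next step of this class computed alike: 1.6 kcal/mol around the barrier at B3LYP/def2-SVP with the class's median added, as in eight of ten or more of these steps. Held against this step: the sum, 7.0 kcal/mol, lies 0.1 kcal/mol from the barrier at B3LYP-D3(BJ)/def2-SVP, 6.9 kcal/mol: inside the allowance.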